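The groups on and next to the reacting atoms can be read from the step as drawn, `CC(C)[S@@:5](=O)[O:3][CH2:8][CH:4]=[C:9](C)C>>CC(C)[S:5](=O)([C:9](C)(C)[CH:4]=[CH2:8])=[O:3]`. As drawn, from left to right, this step is a [2,3] rearrangement of an allyl sulfinate to an allyl sulfone. In the reactant, the sulfur S5 is drawn as a stereocentre and carries an isopropyl group, an oxo oxygen and the oxygen O3. O3 is joined to the methylene carbon C8, and C8 to C4, an alkene carbon bearing one hydrogen. C4 is double-bonded to C9, which bears two methyl groups. At the saddle point the reacting atoms S5, O3, C8, C4 and C9 form a ring of five atoms. The new bond C9-S5 forms and C8-O3 breaks. As drawn, C4-C8 rises to a double bond, C9-C4 drops to a single bond and O3-S5 rises to a double bond. The product `[CH2:8]=[CH:4][C:9](C)(C)[S:5](=O)(=[O:3])C(C)C` is a sulfone: S5 now bears two oxo oxygens, the isopropyl group and C9, and C9 is a quaternary carbon bearing two methyl groups and a vinyl group made up of C4 and C8. In this class one molecule passes through the saddle point; its barriers here are measured from the reactant at its lowest located minimum, at B3LYP-D3(BJ)/def2-SVP, gas phase, on that level's own geometries and harmonic frequencies. The zero-point energy is the vibrational energy left at absolute zero; the saddle point's share less the starting point's is added to the electronic barrier. This step's barrier is 33.1 kcal/mol in electronic energy and 31.5 kcal/mol with zero-point energy: a correction of -1.6 kcal/mol. The median of the corrections over 98 counted steps of this class is -1.2 kcal/mol; between -1.5 kcal/mol and -0.9 kcal/mol lie four of five; the step told here lies under that range. The electronic barrier of a further step, lowered by 1.2 kcal/mol, estimates the barrier with zero-point energy; the margin, 0.3 kcal/mol, was enough for at least four in five counted steps. Here: 33.1 kcal/mol less 1.2 kcal/mol leaves 31.9 kcal/mol, against 31.5 kcal/mol computed: 0.4 kcal/mol apart, outside the margin.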